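Question: which bonds have to be made and broken in `CC(C)(C)O[C:4](/[CH:7]=[CH:6]\[CH:2]=[CH2:8])=[CH2:9]>>CC(C)(C)O[C:4]1=[CH:7][CH:6]=[CH:2][CH2:8][CH2:9]1`, and how high is the barrier of this step?

As drawn, from left to right, this step is a 6 pi electrocyclic ring closure.

C8-C9 is the one bond that has to be made, and the other five changes are changes of bond order along the chain. The reactant is an open chain of six carbons, running C9, C4, C7, C6, C2, C8, with three conjugated carbon-carbon double bonds as drawn: C4-C9, C6-C7 and C2-C8. The double bond C6-C7 is drawn cis, with C4 and C2 on the same side of it. The two ends of the chain, C8 and C9, are methylene ends that bear two hydrogens each. C2, C6 and C7 each carry one hydrogen. C4 is the one substituted carbon of the chain: beside C7 and C9 it bears the oxygen of a tert-butyl ether, and the bonds of that ether stand outside the list of changes. As C8 and C9 join, the open chain becomes a ring. C4-C9 drops to a single bond, C6-C7 drops to a single bond and C8-C2 drops to a single bond. C7-C4 rises to a double bond and C2-C6 rises to a double bond. No atom leaves the molecule, and reactant and product are isomers. What is new in `CC(C)(C)O[C:4]1=[CH:7][CH:6]=[CH:2][CH2:8][CH2:9]1` is a six-membered carbon ring closed by C8-C9, in which C8 and C9 are neighbouring methylene carbons and the oxygen stands on C4, a carbon of a ring double bond.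

On geometries from B3LYP-D3(BJ)/def2-SVP throughout: electronic energies in the gas phase, with barriers from the reactant at its lowest located minimum. -2.9 kcal/mol: by so much this step's barrier moves from B3LYP/def2-SVP, 30.2 kcal/mol, to B3LYP-D3(BJ)/def2-SVP, 27.3 kcal/mol. Among the 171 steps of its class computed alike the median move is -1.5 kcal/mol; between -3.3 kcal/mol and -1.0 kcal/mol lie eight of ten: this step lies inside that span. The barrier at B3LYP/def2-SVP with the class's median added came within 1.8 kcal/mol of the barrier at B3LYP-D3(BJ)/def2-SVP in eight of ten or more of these steps: allow for as much on a next step of the class. Held against this step: the sum, 28.7 kcal/mol, lies 1.4 kcal/mol from the barrier at B3LYP-D3(BJ)/def2-SVP, 27.3 kcal/mol: inside the allowance.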